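We write the step on the board: `n1(-c2ccc(cc2)C)nc(c(/C=N/OCc2c(C)nn(-c3ccc(Cl)cc3)[c:3]2[Cl:9])c1Sc1ccc(F)cc1)C.[c:7]1(ccc(F)cc1)[O-:8]>>Cc1ccc(-n2c(Sc3ccc(cc3)F)c(c(C)n2)/C=N/OCc2[c:3](n(nc2C)-c2ccc(cc2)Cl)[O:8][c:7]2ccc(F)cc2)cc1.[Cl-:9]`. The forecaster thought at once that this ring was poorly activated. The forecaster reasoned that the negative charge would have no good place to rest there.

Let us read what is drawn. The substrate has Cl9 on C3, a carbon of a five-membered ring with two adjacent nitrogens. C3 is bonded to the ring nitrogen that bears the chlorophenyl group, and the ring carbon next to C3 carries a methylene group linked to oxygen. The 4-fluorophenoxide has its formal negative charge on O8, which is bonded to C7 of the fluorinated ring. In the product O8 is bonded to both C3 and C7, and Cl9 stands apart as chloride. Two bonds change as drawn: C3-O8 forms and C3-Cl9 breaks. The step is an attack by an anion at an aromatic carbon that bears a halogen.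

Back to the forecaster and its reasons. It argued that the phenoxide would be a moderate nucleophile because its charge would be spread into its own ring. The forecaster expected many contacts between the anion and the hydrogens of this large substrate. It reasoned that part of those contacts would have to be given up for oxygen to reach the ring carbon and that this would raise the barrier. Chloride should be a decent leaving group. The forecaster concluded that this would offset only part of the cost. The forecaster pictured both partners bonded to the carbon at the transition state. It expected C3-O8 to be well formed but long and C3-Cl9 to be clearly stretched.

Now we turn to the calculation. OrbMol v2 (a neural network potential) gave both geometries and energies. For the energies, barriers count from the complex of the two partners, in gas-phase free energy (1 atm, 298 K, low modes after Grimme), if nothing else is said. The height of this step comes out as a barrier of 14.0 kcal/mol. The blind guess of 26.0 kcal/mol for the barrier turned out 12.0 kcal/mol too high. Over the whole step the computation yields a reaction energy of -21.0 kcal/mol from the first minimum to the last, where the products lie together as one complex. The barrier rests on one starting conformer.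

Now we look at the bonds in the saddle point itself. Wiberg bond orders and charges were computed with GFN2-xTB. The structure carries a C3-O8 bond order of 0.41 at the saddle point, a C3-Cl9 bond order of 0.90 and a C7-O8 bond order of 1.22. Between the two partners, the 4-fluorophenoxide has given up charge at the saddle point, and the substrate has taken up charge at the transition state.

The forming bond comes next, with a C3-O8 length of 1.35 Å at the end of the path set beside C3-O8 measuring 1.85 Å in the transition structure. The forecast of 1.82 Å for C3-O8 was 0.03 Å too short. On the side of the leaving chlorine, the optimised structures show C3-Cl9 measuring 1.70 Å at the path's reactant end and a C3-Cl9 distance of 1.78 Å at the saddle. The guess of 2.15 Å for C3-Cl9 ended up 0.37 Å too long. The potential aims to copy ωB97M-V with def2-TZVPD. The energy of the saddle point was lowered by three tenths of a kcal/mol, to agree with DFT on similar steps.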